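`COc1ccccc1[B@@H-:5](C)[N+:3](C)=[CH2:6]`

Which of H5-C6 and B5-H5 has to be made, and which broken, in `COc1ccccc1[B@@H-:5](C)[N+:3](C)=[CH2:6]>>COc1ccccc1[B:5](C)[N:3](C)[CH3:6]`?

As drawn, from left to right, this step is a hydride shift from boron to carbon in the Lewis adduct of a borane and an imine.

The step starts from the Lewis adduct of the borane and the imine, and the B-N bond stays; the saddle point and the path are computed here for that adduct alone, in the gas phase.

Which bonds differ between the two sides? H5-C6 is the new bond on the product side, and B5-H5 is gone from it. In the same step C6-N3 drops to a single bond.

What is the molecule on the left? It is one neutral molecule with two formal charges, negative on B5 and positive on N3. B5 has four bonds, one of them to H5. N3 is joined by a double bond to C6, a methylene end with two hydrogens. The benzene ring on B5 bears a methoxy group on the carbon next to the one bonded to B5.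

And the molecule on the right? It is again one neutral molecule, now with no formal charges. B5 has three bonds, none of them to hydrogen. C6 is now a methyl group on N3, and H5 is one of its three hydrogens.

Geometries, harmonic frequencies and energies are all computed at B3LYP-D3(BJ)/def2-SVP in the gas phase; a reaction energy here is the product side's energy less the reactant side's, taken between the reactant and the product, each at its lowest located minimum; the class is one in which one molecule becomes another. The correction of this step is +1.4 kcal/mol: its reaction energy is -32.6 kcal/mol in electronic energy and -31.2 kcal/mol with zero-point energy. Zero-point energy is what vibrations hold even at absolute zero; the number of molecules stays the same, so no free motion is traded for vibration: the correction comes from vibrations that have grown stiffer or softer.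

Over 14,077 computed steps of every class in which one molecule becomes another (up to 26 non-hydrogen atoms), the median of the corrections is 0.0 kcal/mol and four in five fall between -0.9 kcal/mol and +1.8 kcal/mol; a step of an unknown class can go by its electronic reaction energy alone, give or take 1.8 kcal/mol.

Within the class, over 90 counted steps, the correction has its median at +1.8 kcal/mol; +1.1 kcal/mol to +2.8 kcal/mol holds four of five; this step's own correction lies inside that range. On a further step of the class the estimate of the reaction energy with zero-point energy is its electronic reaction energy plus 1.8 kcal/mol, give or take 1.0 kcal/mol, that range's farthest reach from its median; the margins told here describe the correction's spread, not the reaction energy's accuracy.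

Worked on this step, the rule by the count of molecules keeps -32.6 kcal/mol; computed: -31.2 kcal/mol; 1.4 kcal/mol apart, inside the count's margin of 1.8 kcal/mol. Worked with the class's median, -32.6 kcal/mol plus 1.8 kcal/mol comes to -30.8 kcal/mol, 0.4 kcal/mol from the computed -31.2 kcal/mol, inside the class's margin of 1.0 kcal/mol; the nearer estimate is the class's.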